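The ring of atoms in which the bonds change runs through five labelled centres, all marked in the reaction as drawn: `Cl[C:3]#[N+:4][O-:5].COC(=O)[C:8]1=[CH:2]CCC1=O>>COC(=O)[C@@:8]12C(=O)CC[C@@H:2]1[C:3](Cl)=[N:4][O:5]2`. As drawn, from left to right, this step is a 1,3-dipolar cycloaddition of a nitrile oxide to an alkene. At the saddle point C3, N4, O5, C8 and C2 form a ring of five atoms, and each bond that changes in this step lies in that ring.

One molecule, `[O-:5][N+:4]#[C:3]Cl`, is the nitrile oxide. Its three reacting atoms stand in a chain: C3 is triply bonded to N4, and N4 is singly bonded to O5. N4 carries a formal positive charge and O5 a formal negative charge. C3 bears a chlorine atom as its one substituent.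

The other molecule, `COC(=O)[C:8]1=[CH:2]CCC1=O`, is the alkene. Its double bond, C2-C8, lies inside a carbocycle of five atoms that also holds a ketone carbon and two methylene groups. C8 bears a methyl ester group and is bonded directly to the ketone carbon, so two carbonyl groups stand next to C8, and this atom carries no hydrogen. C2 bears one hydrogen, and its neighbour in the carbocycle is a methylene group.

Two bonds form between the molecules. C3-C2 joins the chlorine-bearing carbon to the alkene carbon that carries the hydrogen, and O5-C8 joins the oxygen end of the chain to the alkene carbon that carries the ester group. C2-C8 drops to a single bond, and C3-N4 drops to a double bond. O5-N4 is drawn as a single bond on both sides of the arrow.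

In the product, `COC(=O)[C@:8]12[O:5][N:4]=[C:3](Cl)[C@H:2]1CCC2=O`, the drawn structure has no formal charges on N4 and O5. C8 now has four substituents: O5, C2, the ester carbon and the ketone carbon. C2 has C3, C8, a methylene group and its hydrogen, and both atoms are drawn as stereocentres. The carbocycle and its ketone group persist, and C2 and C8 are shared between it and a new ring that also holds C3, N4 and O5. The chlorine atom and the ester group stay on C3 and C8.

A bond's progress is the share made of its change in Wiberg bond order from end to end of the path; the energies, electronic, in the gas phase, at B3LYP-D3(BJ)/def2-SVP, count from the complex of the two partners. 8.7 kcal/mol is the barrier, -39.0 kcal/mol the reaction energy. The saddle point has C3-C2 at 2.17 Å (bond order 0.29) and O5-C8 at 2.48 Å (bond order 0.14). 22%: so far, on the mean, the two forming bonds have come at the saddle point; over 1,461 steps of the class, computed alike, the median is 26%, and the middle eight tenths run from 21% to 31%: this step lies at the lower edge of that span. Cut in two at their median reaction energy, -34.6 kcal/mol, these steps part so: the more downhill half has its saddle points at a median of 24%, the other half at 29%: in this class the bonds have come less far at the saddle points of the more downhill steps; this step is of the more downhill half. Three classes computed alike, in the order of their median reaction energies, each with that median and with the median of how far the bonds have come at its saddle points: this step's own class, 1,461 steps: -34.6 kcal/mol, 26%; 45 steps of the kind a 1,3-dipolar cycloaddition of an azimine to an alkene: -26.9 kcal/mol, 39%; 382 steps of the kind an azide-tetrazole ring closure: +0.9 kcal/mol, 36%. For steps of this kind the more reliable ωB97M-V/def2-TZVP puts the reaction energy about 10 kcal/mol lower than B3LYP-D3(BJ)/def2-SVP does, which would make it about -49 kcal/mol for this step. At ωB97M-V/def2-TZVP the median reaction energy for this step's class would be about -45 kcal/mol in place of -34.6 kcal/mol. At ωB97M-V/def2-TZVP the median reaction energy for the azide-tetrazole ring closure would be about -5 kcal/mol in place of +0.9 kcal/mol, so over half of the steps counted for it are downhill, not uphill.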